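`c12[c:4]([F:2])cccc2nc(n1C)C1[C@H](c2cc(Cl)c(cc2)Cl)n2c(NC=1C)ccn2.c1c[n-:1]cc1`

The forecaster thought of C4 in `c12[c:4]([F:2])cccc2nc(n1C)C1[C@H](c2cc(Cl)c(cc2)Cl)n2c(NC=1C)ccn2.c1c[n-:1]cc1>>c12ccc[c:4](c2n(C)c(n1)C1=C(C)Nc2ccnn2[C@H]1c1cc(c(Cl)cc1)Cl)-[n:1]1cccc1.[F-:2]` as a poorly activated carbon. In kind, the step is an attack by an anionic nucleophile on an aromatic carbon that carries a halogen. The pyrrolide is a five-membered ring with its formal negative charge on N1. In the drawn product N1 is bonded to C4, and F2 stands apart as fluoride. C4-N1 forms and C4-F2 breaks, one bond of each kind.

The forecaster reasoned that the benzo ring had no nitro or cyano group and that the fused imidazole was only a weak acceptor. It judged a stable addition intermediate to be unlikely. It pictured a single concerted displacement with a fleeting transition state. The forecaster judged the pyrrolide to be a delocalised anion and a modest nucleophile. The forecaster reasoned that fluoride was a harder and less stabilised anion than the pyrrolide. It expected a somewhat late transition state, with C4-F2 well stretched and C4-N1 fairly advanced. It also assumed that contacts between the two partners would deepen the well and raise the barrier. The poor activation should oppose the high intrinsic reactivity of a naked anion, and the forecaster concluded that the barrier should come from the balance of the two.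

Behind both geometries and energies stands OrbMol v2 (a neural network potential). Gas-phase electronic energy is meant, counted from the complex of the two partners, save where noted. For this step the calculation gives a barrier of 19.0 kcal/mol. The blind forecast of 27.0 kcal/mol for the barrier proved 8.0 kcal/mol too high. The step as a whole comes with a reaction energy of -7.2 kcal/mol, from start to end of the path, where the products stay together as one complex. One initial conformer stands behind the barrier.

Geometry is the remaining question. GFN2-xTB gave the Wiberg bond orders and the charges. The two changing bonds carry a bond order of 0.90 for C4-F2 at the saddle and a bond order of 0.39 for C4-N1. For the bond to fluorine, the optimised structures give a C4-F2 length of 1.35 Å at the start of the path and a C4-F2 distance of 1.39 Å at the transition state. The forecast of 1.87 Å for C4-F2 was 0.48 Å too long. The new bond to nitrogen comes out with C4-N1 at 1.42 Å at the end of the path and a C4-N1 distance of 1.93 Å in the transition state. The guess of 1.72 Å for C4-N1 lay 0.21 Å too short. The potential imitates ωB97M-V/def2-TZVPD. The energy of the saddle point was lowered by three tenths of a kcal/mol, to match DFT on similar steps.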